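`C[C:8]#[N+:1][S-:2].C[C:5](C)=[CH:3]c1ccoc1>>C[C:8]1=[N:1][S:2][C@H:3](c2ccoc2)[C:5]1(C)C`

`C[C:8]#[N+:1][S-:2].C[C:5](C)=[CH:3]C=O>>C[C:8]1=[N:1][S:2][C@H:3](C=O)[C:5]1(C)C`

Each of the two reactions drawn here, read from left to right, is a 1,3-dipolar cycloaddition of a nitrile sulfide to an alkene.

The one change between the two structures lies on C3 of the alkene, an atom that gains a bond in the reaction: the 3-furyl member carries a 3-furyl group there, the formyl member a formyl group. The 3-furyl group is a five-membered ring of four carbons and one oxygen, bonded to C3 through a ring carbon that is not adjacent to the oxygen. The formyl group is a carbon doubly bonded to oxygen and bearing one hydrogen, bonded to C3 through that carbon. In both members C3 also bears one hydrogen and is joined by a double bond to C5, which bears two methyl groups. The other reactant is the same molecule in both: a nitrile sulfide with a methyl group on C8, a triple bond C8-N1, a positive charge on N1 and a negative charge on S2. Two bonds form: C8-C5 and S2-C3. No bond breaks. C5-C3 drops to a single bond, and C8-N1 is triple in the reactant and double in the product. Each product holds a five-membered ring of C8, N1, S2, C3 and C5, and C3 is drawn as a stereocentre.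

Two barriers that lie 1.0 kcal/mol or less apart count as too close to call; the zero of both barriers is the separated molecules; one set of geometries, from the gas phase, serves both media; the barriers are told in electronic energy, all of them at B3LYP-D3(BJ)/def2-SVP. The 3-furyl member comes to a barrier of 9.2 kcal/mol in the gas phase, the formyl member to one of 5.8 kcal/mol; the formyl member's is the lower by 3.4 kcal/mol. The barriers in a conductor-like polarizable continuum model of toluene are 10.9 kcal/mol for the 3-furyl member and 7.7 kcal/mol for the formyl member, a gap of 3.2 kcal/mol with the formyl member as the lower. From the gas phase to the conductor-like model of toluene the 3-furyl member's barrier moves by +1.7 kcal/mol and the formyl member's by +1.9 kcal/mol; with its sign, as the formyl member's barrier less the 3-furyl member's, the gap reads -3.4 kcal/mol and then -3.2 kcal/mol: a move of 0.2 kcal/mol. Over 522 counted pairs, made of 364 reactions of this class, by size, the median move is 1.5 kcal/mol for a barrier and 0.3 kcal/mol for a gap, and eight gaps of ten move by 0.6 kcal/mol or less; among the 284 pairs with a called gap in the gas phase the order is the same in the conductor-like model of toluene for 258, the other way round for none and too close to call for 26; this pair is among those counted. With a further pair of the class in view, what the gap is in the gas phase serves as the estimate in the conductor-like model of toluene, and 0.6 kcal/mol is what eight of ten keep within; a single barrier is another matter: its median move, 1.5 kcal/mol, is at least twice the gap's, 0.3 kcal/mol; the 0.6 kcal/mol comes from the spread of the gaps' moves and holds nothing of the error of the continuum model. Here the gap moves by 0.2 kcal/mol and so lies within the 0.6 kcal/mol that eight of ten keep; and the order stands: the lower barrier is the formyl member's in the gas phase and in the conductor-like model of toluene.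

How often such an estimate holds was counted on some computed cases of the class; for further cases it may hold less often.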